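`C[C:9](=[O:8])/[C:1](c1ccncc1)=[C:5](/C)[CH3:3]`

The bond to be made is H3-O8 and the bond to be broken is H3-C3, in the reaction `C[C:9](=[O:8])/[C:1](c1ccncc1)=[C:5](/C)[CH3:3]>>C/[C:9]([OH:8])=[C:1](\c1ccncc1)[C:5](C)=[CH2:3]`. The reactant `C[C:9](=[O:8])[C:1](=[C:5](C)[CH3:3])c1ccncc1` carries H3 on C3, a methyl carbon attached to C5. C5 bears a second methyl group and is doubly bonded to C1. C1 bears the pyridine ring and is joined to C9, and C9 carries a methyl group and the carbonyl oxygen O8. The chain C3, C5, C1, C9, O8 therefore links the carbon that gives up H3 to the oxygen that receives it. In the product `[CH2:3]=[C:5](C)/[C:1](=[C:9](/C)[OH:8])c1ccncc1`, O8 is a hydroxyl oxygen and C3 is a methylene end. As drawn, C3-C5 rises to a double bond, C5-C1 drops to a single bond, C1-C9 rises to a double bond and C9-O8 drops to a single bond.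

As drawn, from left to right, this step is a [1,5] sigmatropic shift of hydrogen from a methyl group, cis to the carbonyl group, to the oxygen of an enone or enal, giving a dienol.

The saddle point and the minima on both sides were optimised at B3LYP-D3(BJ)/def2-SVP, and every other level here is a single point on those structures. How high is the barrier at the level of the geometry? What does each of the other levels do to it? And what reaction energy belongs to each level? Read every energy as electronic energy at B3LYP-D3(BJ)/def2-SVP in the gas phase unless the sentence names something else, and every barrier as measured from the reactant at its lowest located minimum.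

The shifts come in a chain of names. The opening single point keeps the functional of the optimisation and changes the basis set. Going from B3LYP-D3(BJ)/def2-SVP to B3LYP-D3(BJ)/6-31G(d)//B3LYP-D3(BJ)/def2-SVP, in electronic energy in the gas phase, raises the barrier, counted from the reactant at its lowest located minimum, by 3.7 kcal/mol. The next level keeps that basis set and changes the functional. Going from B3LYP-D3(BJ)/def2-SVP to M06-2X/6-31G(d)//B3LYP-D3(BJ)/def2-SVP, in electronic energy in the gas phase, raises the barrier, counted from the reactant at its lowest located minimum, by 5.3 kcal/mol. Its functional then appears with a new basis set. Going from B3LYP-D3(BJ)/def2-SVP to M06-2X/6-311+G(d,p)//B3LYP-D3(BJ)/def2-SVP, in electronic energy in the gas phase, raises the barrier, counted from the reactant at its lowest located minimum, by 3.0 kcal/mol. That basis set then appears with a third functional. Going from B3LYP-D3(BJ)/def2-SVP to ωB97X-D/6-311+G(d,p)//B3LYP-D3(BJ)/def2-SVP, in electronic energy in the gas phase, raises the barrier, counted from the reactant at its lowest located minimum, by 3.5 kcal/mol. The last level has a functional and a basis set of its own. Going from B3LYP-D3(BJ)/def2-SVP to ωB97M-V/def2-TZVP//B3LYP-D3(BJ)/def2-SVP, in electronic energy in the gas phase, raises the barrier, counted from the reactant at its lowest located minimum, by 3.2 kcal/mol.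

The barriers themselves stand in the same sequence. For the level of the geometry, the calculation gives a barrier of 26.9 kcal/mol in electronic energy above the reactant at its lowest located minimum at B3LYP-D3(BJ)/def2-SVP in the gas phase. The series continues with a barrier of 30.6 kcal/mol in electronic energy above the reactant at its lowest located minimum at B3LYP-D3(BJ)/6-31G(d)//B3LYP-D3(BJ)/def2-SVP in the gas phase. Next comes a barrier of 32.2 kcal/mol in electronic energy above the reactant at its lowest located minimum at M06-2X/6-31G(d)//B3LYP-D3(BJ)/def2-SVP in the gas phase. The step then has a barrier of 29.9 kcal/mol in electronic energy above the reactant at its lowest located minimum at M06-2X/6-311+G(d,p)//B3LYP-D3(BJ)/def2-SVP in the gas phase. After that stands a barrier of 30.4 kcal/mol in electronic energy above the reactant at its lowest located minimum at ωB97X-D/6-311+G(d,p)//B3LYP-D3(BJ)/def2-SVP in the gas phase. The series closes with a barrier of 30.1 kcal/mol in electronic energy above the reactant at its lowest located minimum at ωB97M-V/def2-TZVP//B3LYP-D3(BJ)/def2-SVP in the gas phase.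

The two minima remain to be compared, and their levels keep the same sequence. For the level of the geometry, the step has a 9.3 kcal/mol reaction energy in electronic energy between the reactant and the product, each at its lowest located minimum at B3LYP-D3(BJ)/def2-SVP in the gas phase. The series continues with a 12.9 kcal/mol reaction energy in electronic energy between the reactant and the product, each at its lowest located minimum at B3LYP-D3(BJ)/6-31G(d)//B3LYP-D3(BJ)/def2-SVP in the gas phase. Next comes an 11.1 kcal/mol reaction energy in electronic energy between the reactant and the product, each at its lowest located minimum at M06-2X/6-31G(d)//B3LYP-D3(BJ)/def2-SVP in the gas phase. The step then has a 6.9 kcal/mol reaction energy in electronic energy between the reactant and the product, each at its lowest located minimum at M06-2X/6-311+G(d,p)//B3LYP-D3(BJ)/def2-SVP in the gas phase. After that stands a 9.4 kcal/mol reaction energy in electronic energy between the reactant and the product, each at its lowest located minimum at ωB97X-D/6-311+G(d,p)//B3LYP-D3(BJ)/def2-SVP in the gas phase. The series closes with an 8.4 kcal/mol reaction energy in electronic energy between the reactant and the product, each at its lowest located minimum at ωB97M-V/def2-TZVP//B3LYP-D3(BJ)/def2-SVP in the gas phase.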